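The forecaster could see the structures, the bonds that change, what was asked, the level and the medium; it could see no number from any calculation. The reaction as drawn is `[Cl:7][C:4][Cl:8].FC(F)(F)[C:5]#[C:2]C1CCC1>>FC(F)(F)[C:5]1=[C:2](C2CCC2)[C@:4]1([Cl:7])[Cl:8]`. The step drawn here, read from left to right, is an addition of a singlet carbene to an alkyne (a cyclopropene forms). Partner A is `[Cl:7][C:4][Cl:8]`, which bears C4, Cl7 and Cl8, and partner B is `FC(F)(F)[C:5]#[C:2]C1CCC1`, which bears C2 and C5. C4 bears two chlorines and nothing else. The triple bond of partner B runs between C5 and C2, with the trifluoromethyl group on C5 and the cyclobutyl ring on C2. C4-C5 and C4-C2 both form, and C5-C2, drawn triple on the left, is drawn double on the right. Both chlorines stay on C4, and each substituent stays on its carbon. The product carries a three-membered ring. A chemist looking at this drawing has three questions: how high the climb is, how close the carbene carbon sits to each alkyne carbon at the top, and how much of the product is already there.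

The forecaster pictured C4 with an empty orbital and a filled lone pair, and it expected C4 to act as an electrophile toward the triple bond. The forecaster reasoned that the trifluoromethyl group would pull electron density away and make C5 the poorer site of attack, probably mistaking the polarity, since that group usually drains the far carbon, here C2, more than its own. It reasoned that the cyclobutyl group would leave C2 richer in electrons, which is probably also mistaken, since an alkyl group usually pushes pi density toward the far carbon, here C5. On the forecaster's premises, the carbene should come closer to C2 at the transition state, and C4-C5 should stay the longer of the two. The forecaster thought that lone-pair donation from the two chlorines would temper the carbene. It expected that effect, the electron-poor alkyne and the reluctance of a triple bond to engage to push the barrier up. The forecaster judged that the step would still release a great deal of energy, since two new ring bonds would replace one pi bond. Such a step should have an early transition state, with both forming bonds still long beside the final ring bonds. It guessed a figure for the barrier and a distance for each forming bond.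

Now to the calculation. Energies are given in electronic energy at ωB97M-V/def2-TZVP//B3LYP-D3(BJ)/def2-SVP in the gas phase, unless something else is named, and a barrier is counted from the complex of the two partners. The path runs in one stage. The step as a whole has a reaction energy of -63.0 kcal/mol in electronic energy between the minima at the two ends of the path at ωB97M-V/def2-TZVP//B3LYP-D3(BJ)/def2-SVP in the gas phase. Getting over the top takes an 8.1 kcal/mol barrier in electronic energy above the complex of the two partners at ωB97M-V/def2-TZVP//B3LYP-D3(BJ)/def2-SVP in the gas phase. The blind forecast of 9.0 kcal/mol for the barrier in electronic energy above the complex of the two partners at ωB97M-V/def2-TZVP//B3LYP-D3(BJ)/def2-SVP in the gas phase was 0.9 kcal/mol too high, which counts as a hit.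

Then there is the matter of what each partner pays at the top of the climb. On the cost of reshaping them, the electronic distortion energy of partner A at B3LYP-D3(BJ)/def2-SVP in the gas phase, 0.1 kcal/mol, is smaller than that of partner B, 4.2 kcal/mol. Set against that stands an electronic interaction energy of -7.1 kcal/mol between the two distorted partners at the transition state at B3LYP-D3(BJ)/def2-SVP in the gas phase. The orbitals come next. The gap from the HOMO of partner B to the LUMO of partner A at B3LYP-D3(BJ)/def2-SVP, 4.6 eV, is smaller than the gap from the HOMO of partner A to the LUMO of partner B at B3LYP-D3(BJ)/def2-SVP, 7.0 eV.

The next question is how close C4 has come to each alkyne carbon. The optimised structure has C4-C2 at 2.16 Å at the transition state. The forecast of 2.25 Å for C4-C2 was 0.09 Å too long, which counts as a hit. The other new bond sits at C4-C5 at 2.61 Å. The forecast of 2.55 Å for C4-C5 was 0.06 Å too short, which counts as a hit. For comparison, the product has C4-C2 at 1.47 Å at the product end of the path and C4-C5 at 1.45 Å.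

The last question is how much of the product is already there at the top. By bond order is meant the Wiberg bond order in the IAO basis, by charge the IAO charge, at B3LYP-D3(BJ)/def2-SVP. The bond order of C4-C5 at the transition state, 0.23, and that of C4-C2, 0.27, are about the same. And the bonds that were there from the start? They stand at a C5-C2 bond order of 2.48 at the transition state, a Cl7-C4 bond order of 1.23 and a C4-Cl8 bond order of 1.22. How much charge has crossed between the partners? Partner A has taken up 0.09 e of charge at the transition state, and partner B has given up 0.09 e of charge at the transition state. Measured against the product, C4-C5 has covered 22% of the way to its product bond order at the transition state, and C4-C2 has covered 27% of the way to its product bond order. The two forming bonds have made 24% of their change in bond order on average. On the look of the saddle point, the blind forecast that the transition state would be early holds: the saddle point is early.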